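`C[Si](C)(C)[C@@H:5]1[C:4](=O)[CH:6]=[C:9]1OC(F)(F)F>>C[Si](C)(C)/[CH:5]=[C:9](\OC(F)(F)F)[CH:6]=[C:4]=O`

`COC[C:9]1=[CH:6][C:4](=O)[C@@H:5]1[Si](C)(C)C>>COC/[C:9]([CH:6]=[C:4]=O)=[CH:5]\[Si](C)(C)C`

The two reactions drawn here belong to one class: read from left to right, each is an electrocyclic ring opening of a cyclobutenone to a vinylketene.

The trifluoromethoxy member and the methoxymethyl member share one core. Each reactant is a four-membered carbon ring holding a ketone, one ring double bond and a trimethylsilyl group on a ring carbon that also carries a hydrogen. In the labels, C4 is the carbonyl carbon, bonded to C5 and to C6; C5 bears the silicon; C6 carries a hydrogen and is double-bonded to C9; C9 closes the ring to C5. In each reaction C4-C5 breaks. C6-C9 drops to a single bond, C9-C5 rises to a double bond, and C4-C6 rises to a double bond. The one group that is changed sits on C9: a trifluoromethoxy group, joined through its oxygen, in the trifluoromethoxy member, and a methoxymethyl group, joined through its methylene carbon, in the methoxymethyl member. C9 is no end of the breaking bond; it is bonded directly to C5, one of the two ends, and it lies in both C6-C9 and C9-C5. Each product is an open chain in which C5, bearing the silicon and a hydrogen, is double-bonded to C9, C9 is singly bonded to C6, and C6 is double-bonded to C4, which keeps its oxygen; the changed group stays on C9.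

The kind of energy and the level stay the same throughout: electronic energy, at B3LYP-D3(BJ)/def2-SVP; the energies in both media rest on the geometries optimised in the gas phase; which barrier is the lower is said only for gaps over 1.0 kcal/mol; a barrier means, for both members, the height above the reactant at its lowest located minimum. The trifluoromethoxy member's barrier stands at 21.8 kcal/mol and the methoxymethyl member's at 26.0 kcal/mol in the gas phase, a gap of 4.2 kcal/mol with the trifluoromethoxy member as the lower. In a conductor-like polarizable continuum model of acetonitrile the barrier is 23.5 kcal/mol for the trifluoromethoxy member and 27.6 kcal/mol for the methoxymethyl member; between the two lies a gap of 4.1 kcal/mol, the trifluoromethoxy member being the lower. The barriers move by +1.7 kcal/mol for the trifluoromethoxy member and by +1.6 kcal/mol for the methoxymethyl member between the gas phase and the conductor-like model of acetonitrile; the gap, the methoxymethyl member's barrier less the trifluoromethoxy member's, goes from +4.2 kcal/mol to +4.1 kcal/mol: a move of 0.1 kcal/mol. Taking the counted pairs of the class together, 350 pairs of 307 reactions, a gap moves by 0.4 kcal/mol in the median where a barrier moves by 1.4 kcal/mol (sizes alone), and by 0.7 kcal/mol or less in eight pairs of ten; the order that is called in the gas phase, in 237 pairs, stands in the conductor-like model of acetonitrile in 213, is turned round in none and is too close to call in 24; this pair is among those counted. Where a further pair of the class comes in, the gap in the conductor-like model of acetonitrile is usually found within 0.7 kcal/mol of the gap in the gas phase; a single barrier is another matter: its median move, 1.4 kcal/mol, is at least twice the gap's, 0.4 kcal/mol; these numbers are on the change of medium alone, not on how true the continuum model is. This pair's own move of the gap, 0.1 kcal/mol, lies within the 0.7 kcal/mol of eight in ten; the pair's order holds: the trifluoromethoxy member has the lower barrier in the gas phase and in the conductor-like model of acetonitrile.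

How often such an estimate holds was counted on some computed cases of the class; for further cases it may hold less often.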